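What could the forecaster see, and what could it not? It had the structures and the list of bonds that change. It had no number: no distance at the saddle point, no height for that point, no measure of how far along the path it lies. The reaction as drawn is `COC(=O)[N-:1][N+:7](C)=[CH2:9].FC(F)(F)OC[C:3]#[CH:4]>>COC(=O)[N:1]1[N:7](C)[CH2:9][CH:4]=[C:3]1COC(F)(F)F`.

As drawn, from left to right, this step is a 1,3-dipolar cycloaddition of an azomethine imine to an alkyne.

Partner A is `[CH2:9]=[N+:7](C)[N-:1]C(=O)OC`, which bears N1, N7 and C9, and partner B is `[CH:4]#[C:3]COC(F)(F)F`, which bears C3 and C4.

What can be read from these drawings alone? In partner A, N7 carries a methyl group and a formal positive charge and is doubly bonded to C9. N1 carries the formal negative charge and a methyl ester group. Partner B is a terminal alkyne: C4 carries the hydrogen, and C3 carries a methylene group linked through oxygen to a trifluoromethyl group. Two bonds form, C9-C4 and N1-C3. The drawn product holds a five-membered ring. C9-N7 drops to a single bond, and C4-C3 goes from a triple bond to a double bond as drawn.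

The forecaster reasoned that the ester group would spread out the negative charge on N1 and make partner A less reactive than a bare azomethine imine. The forecaster judged the triple bond to be only weakly polarized and to lack strong activation. The forecaster concluded from these two points what the barrier above the complex of the two partners should be. The forecaster expected each forming bond at the transition state to be longer than a finished single bond and shorter than a nonbonded contact. The forecaster inferred from those distances that the transition state would sit in the middle of the path.

Each of these expectations needs a number before anything can be said of it. Does the path pause anywhere between its two ends? The path runs in one stage, and the saddle point carries a single imaginary frequency of 328i cm-1.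

What are the distances at that saddle point? Between the methylene end of the dipole and the alkyne terminus, the optimised structure has C9-C4 at 2.21 Å at the transition state. The forecast of 2.20 Å for C9-C4 is 0.01 Å shorter than the calculated value and counts as a hit. At the nitrogen end, the computed geometry has N1-C3 at 2.36 Å. The forecast of 2.45 Å for N1-C3 is 0.09 Å longer than the calculated value and counts as a hit. What do the finished bonds look like for comparison? The ring has C9-C4 at 1.51 Å at the product end of the path and N1-C3 at 1.42 Å.

A distance alone leaves open how much bond is present, so a second measure is needed. Charges are IAO charges and bond orders are Wiberg bond orders in the IAO basis, at B3LYP-D3(BJ)/def2-SVP. Counted that way, the saddle point has C9-C4 with a bond order of 0.31 at the transition state and N1-C3 with a bond order of 0.21. The two bonds drawn as multiple in the partners stand at C9-N7 with a bond order of 1.44 and C4-C3 with a bond order of 2.55.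

How far is all this along the way to the ring? C9-C4 has covered 30% of the way to its product bond order, and N1-C3 has covered 19% of the way to its product bond order. The two forming bonds have made 24% of their change in bond order on average. The blind forecast that the transition state would be central does not hold: the transition state is early. As for the sequence of the two forming bonds, along the path C9-C4 changes before N1-C3. And which motion carries the imaginary mode? Of the stretching of the two forming bonds in the imaginary mode, C9-C4 makes up 81%.

Which way does charge move between the partners? The frontier orbitals pair up in two ways, and the gap from the HOMO of partner B to the LUMO of partner A at B3LYP-D3(BJ)/def2-SVP, 6.4 eV, is larger than the gap from the HOMO of partner A to the LUMO of partner B at B3LYP-D3(BJ)/def2-SVP, 6.1 eV. In the computed saddle point, partner A has given up 0.03 e of charge at the transition state, and partner B has taken up 0.03 e of charge at the transition state.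

What remains is the energy, and that needs a convention: unless something else is named, an energy here is an enthalpy at PBE0-D3(BJ)/def2-TZVP on geometries from B3LYP-D3(BJ)/def2-SVP in the gas phase and a barrier is counted from the complex of the two partners. Across the whole step, the calculation has a reaction energy of -61.7 kcal/mol in enthalpy between the minima at the two ends of the path at PBE0-D3(BJ)/def2-TZVP//B3LYP-D3(BJ)/def2-SVP in the gas phase. The climb to the saddle point comes out as a 6.9 kcal/mol barrier in enthalpy above the complex of the two partners at PBE0-D3(BJ)/def2-TZVP//B3LYP-D3(BJ)/def2-SVP in the gas phase. The blind forecast of 15.0 kcal/mol for the barrier in enthalpy above the complex of the two partners at PBE0-D3(BJ)/def2-TZVP//B3LYP-D3(BJ)/def2-SVP in the gas phase lies 8.1 kcal/mol over the calculated value. For steps of this kind the more reliable ωB97M-V/def2-TZVP puts the reaction energy about 4 kcal/mol higher than PBE0-D3(BJ)/def2-TZVP does, which would make it about -58 kcal/mol in enthalpy for this step.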